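Let us read the two molecules before we ask for any energy. The diene is `[CH2:5]=[CH:4]/[CH:6]=[CH:1]/OC(C)=O`: an acetoxy group sits on C1, while C5 at the other end is a plain methylene carbon, and C6 and C4 lie between them. The other partner is `N#C/[CH:3]=[CH:9]/C#N`, in which C3 and C9 each bear a cyano group. What has to happen? C5-C3 forms and C1-C9 forms, so a ring of carbon atoms closes in `CC(=O)O[C@H:1]1[CH:6]=[CH:4][CH2:5][C@@H:3](C#N)[C@@H:9]1C#N`. Inside the diene, C5-C4 drops to a single bond, C6-C1 drops to a single bond, and C4-C6 rises to a double bond. C3-C9 drops to a single bond as well. At the transition state the reacting atoms form a ring of six atoms.

Now you ask how high the barrier is. Which kind of energy do you mean, and counted from where? You need a convention at this point: energies are given in electronic energy at ωB97M-V/def2-TZVP//B3LYP-D3(BJ)/def2-SVP in the gas phase, unless something else is named, and a barrier is counted from the separated molecules. In that convention the saddle point stands at a barrier of 15.6 kcal/mol in electronic energy above the separated molecules at ωB97M-V/def2-TZVP//B3LYP-D3(BJ)/def2-SVP in the gas phase.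

Walk through the kinds of energy with me. Let the nuclei vibrate, and you find a barrier of 17.4 kcal/mol in electronic energy with zero-point energy above the separated molecules at ωB97M-V/def2-TZVP//B3LYP-D3(BJ)/def2-SVP in the gas phase. The thermal terms come next, and the computed result is a barrier of 16.5 kcal/mol in enthalpy above the separated molecules at ωB97M-V/def2-TZVP//B3LYP-D3(BJ)/def2-SVP in the gas phase. What is the free energy of activation? It is the difference in free energy between the transition state and the chosen starting point, the quantity that enters the exponent of the rate expression. For this pair the harmonic treatment yields a barrier of 30.8 kcal/mol in free energy (harmonic, 1 atm) above the separated molecules at ωB97M-V/def2-TZVP//B3LYP-D3(BJ)/def2-SVP in the gas phase. Does the handling of the soft vibrations matter? Treating them differently leads to a barrier of 31.3 kcal/mol in free energy (low modes after Grimme, 1 atm) above the separated molecules at ωB97M-V/def2-TZVP//B3LYP-D3(BJ)/def2-SVP in the gas phase. Then comes the standard state, and with it a barrier of 29.4 kcal/mol in free energy (low modes after Grimme, 1 M) above the separated molecules at ωB97M-V/def2-TZVP//B3LYP-D3(BJ)/def2-SVP in the gas phase.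

Is there another place from which you can begin the count? Once the two molecules have met, the calculation finds a barrier of 18.4 kcal/mol in electronic energy above the complex of the two partners at ωB97M-V/def2-TZVP//B3LYP-D3(BJ)/def2-SVP in the gas phase. The same zero taken with soft modes and standard state as above brings a barrier of 21.9 kcal/mol in free energy (low modes after Grimme, 1 M) above the complex of the two partners at ωB97M-V/def2-TZVP//B3LYP-D3(BJ)/def2-SVP in the gas phase. How far apart do the two zeros lie at the level of the geometries? There, counted from the complex of the two partners the barrier in electronic energy at B3LYP-D3(BJ)/def2-SVP in the gas phase is 4.9 kcal/mol higher than counted from the separated molecules. One caution: in a basis of this size each partner borrows the other's basis functions once the two are close, which lowers the complex and the transition state by a few kcal/mol against the separated molecules (basis-set superposition).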